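How high is the barrier for this hydrogen on cobalt to reach its alkene? Let us put the step on the board: `[CoH:1]<-1(<-[CH2:4]=[CH:5]1c1nc(on1)C1=CCCNC1)(<-[P:2](C)(c1ccccc1)C)(<-[C-]#[O+])<-[C-]#[O+]>>[Co:1](<-[C-]#[O+])([CH2:4][CH2:5]c1noc(n1)C1=CCCNC1)(<-[P:2](c1ccccc1)(C)C)<-[C-]#[O+]`. Co1 carries H1 and holds the alkene C4-C5 side-on. C5 bears an oxadiazole ring, and that ring bears a tetrahydropyridine ring. The step is a hydride shift from cobalt to the inner carbon of a bound alkene. The ligands of Co1 at the start include dimethylphenylphosphine and two carbon monoxide ligands. Both geometries and energies are those of a neural network potential, OrbMol v2; OrbMol v2 aims to copy ωB97M-V/def2-TZVPD, and a small network trained at this level on similar steps corrected energies and geometries alike. At the start the alkene is already lined up with the bond from Co1 to H1. At the start P2 stands opposite H1 on Co1, and at the end it stands beside H1.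

The forecaster saw the drawing, the kind of step, the method and a note on the starting form, and no number. The forecaster judged the starting complex saturated, with no ligand needing to leave or reorganise before insertion. It reasoned that the unsaturated alkyl formed by insertion would win back part of the lost bonding through an agostic contact from the new C5-H1 bond. It expected the carbonyls and the electron-poor oxadiazole to hold the alkene tightly through back-donation (mistakenly in the case of the carbonyls, which compete with the alkene for that back-donation), and it judged that the lost conjugation between alkene and ring, with new bonds roughly offsetting old ones, would leave the step about thermoneutral. It reasoned that the phosphine opposite the hydride made that hydrogen more hydridic and that the ring's polarisation of C5 helped the transfer (a mistake about the ring, which makes C4, not C5, the more electrophilic end of the alkene), while the hindrance at C5 and the unsaturated geometry along the way worked against it. It judged that pre-aligned hydride migrations on cobalt usually carry modest barriers. It pictured the saddle point as a tight arrangement with the hydrogen still hugging the metal, and it expected Co1-H1 to stretch only slightly while C5-H1 stayed long.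

Now we turn to what the calculation gives us. The zero is the starting form, with gas-phase electronic energy. We read off an activation barrier of 4.8 kcal/mol. The path was followed from one starting conformer. The forecast of 10.0 kcal/mol for the barrier came out 5.2 kcal/mol too high. The step ends 4.3 kcal/mol below its start, and for end minus start the forecast was 1.0 kcal/mol, 5.3 kcal/mol too high.

Next we write the geometry beside the energies. C5-H1 forms, and Co1-H1 and Co1-C5 pass into an agostic contact. The drawing omits it, but at the end H1 and C5 are still held by Co1, an agostic contact. C5-H1 goes from 1.58 Å in the transition state to 1.17 Å at the end, and the guess for C5-H1 at the saddle point, 1.70 Å, proved 0.12 Å too long. Co1-H1 reads 1.50 Å in the transition state, against 1.47 Å at the start and 1.75 Å at the end, and for Co1-H1 in the transition structure the guess, 1.50 Å, equals what was computed. Co1-C5 goes from 2.15 Å through 2.10 Å in the transition state to 2.22 Å. C5-C4 runs from 1.38 Å through 1.41 Å at the saddle point to 1.51 Å, and Co1-C4 is 2.05 Å in the transition state and 1.95 Å at the end. Co1-P2 passes from 2.18 Å at the start to 2.16 Å in the transition state and to 2.23 Å at the end. The angle C4-Co1-H1 is 87° at the saddle, and the angle Co1-H1-C5 measures 86° at the transition state.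

We close with the notes that stay on the board beside these figures. One arrangement of the ligands was computed, and no other reactive group of the molecule was tried. All three points were computed as singlets. Electronic energies include no zero-point energy, and a hydrogen moves in this step. The calculation did not choose which carbon ends on cobalt; the drawing set it.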